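`CC[C:7]#[N+:3][N-:9]C.CO[C@@H](C)[CH:4]=[O:1]`

An ethyl group sits on C7 and a methyl group on N9 of the nitrile imine `CC[C:7]#[N+:3][N-:9]C`, while the aldehyde `CO[C@@H](C)[CH:4]=[O:1]` carries a hydrogen on C4 and, next to C4, a carbon bearing a methoxy group, a methyl group and a hydrogen. The product side holds one molecule, `CC[C:7]1=[N:3][N:9](C)[C@H:4]([C@H](C)OC)[O:1]1`. As drawn, from left to right, this step is a 1,3-dipolar cycloaddition of a nitrile imine to a carbonyl group. The nitrile imine is drawn with a positive charge on N3 and a negative charge on N9, and with a triple bond between C7 and N3. The aldehyde reacts through its double bond between C4 and O1. On the product side two bonds are new, C7-O1 and N9-C4, and no bond is gone as drawn. O1-C4 drops to a single bond, and C7-N3 stands as a double bond in the product. The new bonds close a five-membered ring of O1, C7, N3, N9 and C4, and the product carries no formal charge. N9 has three single bonds, to N3, C4 and its methyl group. C4 is a new stereocentre, drawn with one configuration and bearing O1, N9, a hydrogen and the carbon with the methoxy group. The two levels differ in how the energy is computed, not in the structures: the geometries are those of B3LYP-D3(BJ)/def2-SVP; the comparison is of electronic energies in the gas phase; by reaction energy is meant the difference between the separate, relaxed molecules of the two sides. From B3LYP-D3(BJ)/def2-SVP to ωB97M-V/def2-TZVP this step's reaction energy goes from -58.1 kcal/mol to -64.2 kcal/mol; the shift is -6.1 kcal/mol. Among the 80 steps counted for this class, shifts run from -7.6 kcal/mol to -5.0 kcal/mol in eight cases of ten, with a median of -6.0 kcal/mol; this step is among those counted and lies inside that span. Given a further step of the class, the class's rule gives that step's reaction energy at ωB97M-V/def2-TZVP as the one at B3LYP-D3(BJ)/def2-SVP less 6.0 kcal/mol, with a margin of 1.6 kcal/mol, as far as that span reaches from the median; it is the shift's spread that the margin measures: how near either level comes to the true value is another matter. For this step the rule yields -58.1 kcal/mol less 6.0 kcal/mol, that is -64.1 kcal/mol; at ωB97M-V/def2-TZVP the calculation gives -64.2 kcal/mol, a gap of 0.1 kcal/mol, inside the margin; taken over unchanged, the value at B3LYP-D3(BJ)/def2-SVP would lie 6.1 kcal/mol from the one at ωB97M-V/def2-TZVP.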